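Which bonds have to be made and broken in `C[C:2](=O)[O:9]/[CH:7]=[CH:3]\[C:6](c1ccc(Cl)cc1)=[O:1]>>C[C:2](=O)[O:1]/[C:6](c1ccc(Cl)cc1)=[CH:3]\[CH:7]=[O:9]`? O1-C2 has to form and O9-C2 has to break, and you will see the four bonds of the chain between those two oxygens change their drawn order as well. As drawn, from left to right, this step is a 1,5-shift of an acyl group between the two oxygens of an enol ester of a 1,3-dicarbonyl compound.

What exactly is the reactant? Read it from the left and you meet an acetyl group: C2 is its carbonyl carbon, and C2 carries a methyl group and a carbonyl oxygen of its own. C2 is attached through O9 to C7. C7 bears one hydrogen and is double-bonded to C3, which bears one hydrogen too. C3 is attached to C6, a ketone carbon, and C6 carries O1 as its carbonyl oxygen and a para-chlorophenyl group. So you have an ester oxygen, O9, at one end of the chain and a ketone oxygen, O1, at the other.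

What happens at C2? It exchanges one oxygen partner for the other: the new bond O1-C2 forms and O9-C2 is lost, while the methyl group and the carbonyl oxygen on C2 stay where they are. And along the chain? C6-C3 rises to a double bond, and C3-C7 drops to a single bond. C7-O9 rises to a double bond, and O1-C6 drops to a single bond. The para-chlorophenyl group stays on C6, and you will find none of its bonds among those that change.

What is new in the product? The acetyl group now stands on O1, which makes C6 the enol ester carbon, and C7, with its hydrogen and O9, is now an aldehyde carbon.

Barriers from the reactant at its lowest located minimum, in electronic energy, in the gas phase, on geometries optimised at B3LYP-D3(BJ)/def2-SVP. +2.9 kcal/mol: by so much this step's barrier moves from B3LYP-D3(BJ)/def2-SVP, 13.3 kcal/mol, to ωB97M-V/def2-TZVP, 16.2 kcal/mol. Eight of ten of the 160 steps of its class computed alike show a move between +1.0 kcal/mol and +2.9 kcal/mol, with a median of +1.8 kcal/mol: this step lies at the upper edge of that span. Add the class's median to a barrier at B3LYP-D3(BJ)/def2-SVP: in eight of ten or more of these steps the sum lay within 1.1 kcal/mol of the barrier at ωB97M-V/def2-TZVP; on a next step of the class allow for as much. On this step itself 13.3 kcal/mol with the median added gives 15.1 kcal/mol, 1.1 kcal/mol from the 16.2 kcal/mol at ωB97M-V/def2-TZVP: within that allowance.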